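Which bonds change, in what sequence, and over how high a barrier, in the step `[CH:3]#[CH:4].c1ccc2c(c1)O[BH:6]O2>>c1ccc2c(c1)O[B:6]([CH:3]=[CH2:4])O2`?

B6 carries H6 and two oxygen atoms. These two oxygens close a five-membered ring with two neighbouring carbons of a benzene ring. C3 and C4 are joined by a triple bond, and each bears one hydrogen atom. Two bonds form, C3-B6 and C4-H6, and one breaks, B6-H6. As drawn, from left to right, this step is a hydroboration of an alkyne by a free monomeric borane, boron and hydrogen adding to one side over four centres.

From the structures one would expect a single four-centre transition state with no intermediate, and the forecaster concluded that the path would run in one stage. The forecaster reasoned that the two oxygen neighbours would donate lone-pair density into the empty boron orbital and blunt the electrophilicity of boron. It reasoned that the same oxygens would strengthen the boron-hydrogen bond. The forecaster thought the alkyne would be small and unactivated, with no substituent to polarise it. The forecaster judged that the accessible four-centre geometry and the strong carbon-boron bond should keep the barrier from being prohibitive. The forecaster pictured boron reaching toward C3 while the pi electrons of the alkyne flowed into its empty orbital. It reasoned that H6 would migrate to C4 only once boron had gained electron density, so C3-B6 should change before B6-H6. The forecaster expected a central transition state because the oxygens would partly deactivate boron.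

Unless something else is named, an energy here is an electronic energy at B3LYP-D3(BJ)/def2-SVP in the gas phase, and a barrier is counted from the complex of the two partners. By bond order is meant the Wiberg bond order in the IAO basis, by charge the IAO charge.

Take the atoms C3 and B6: at 25% of the stretch of the path in which the bonds change the electronic energy at B3LYP-D3(BJ)/def2-SVP in the gas phase is 24.7 kcal/mol above the complex of the two partners, with C3-B6 at 2.06 Å (bond order 0.27), C4-H6 at 2.14 Å (0.01), B6-H6 at 1.21 Å (0.89).

Where does the transition state lie? The transition state lies at 50% of the stretch of the path in which the bonds change. At the transition state, C3-B6 is further along than B6-H6, and at the transition state, C4-H6 is less advanced than C3-B6. The blind forecast that the transition state would be central does not hold: judged by how far the bond changes have come at the transition state, 35% on average (under 40% early, over 60% late), the transition state is early; the per cent of the stretch says where it lies on the way, which is another measure.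

For the height of this transition state the calculation gives a 36.6 kcal/mol barrier in electronic energy above the complex of the two partners at ωB97M-V/def2-TZVP//B3LYP-D3(BJ)/def2-SVP in the gas phase. The path itself has a 34.5 kcal/mol barrier in electronic energy above the complex of the two partners at B3LYP-D3(BJ)/def2-SVP in the gas phase. The blind forecast of 24.0 kcal/mol for the barrier in electronic energy above the complex of the two partners at B3LYP-D3(BJ)/def2-SVP in the gas phase came out 10.5 kcal/mol too low.

Do the bonds change together or one after the other? The blind forecast that the path would run in one stage holds: along the path the bonds change in one stage. C3-B6 reaches half of its change at 47% of the stretch of the path in which the bonds change, and B6-H6 reaches half of its change at 58% of that stretch. As for the sequence, the blind forecast that C3-B6 would change before B6-H6 along the path has the numbers leaning in its favour: they put C3-B6 ahead, though not by enough on every measure for a firm call.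

Now look at H6, between B6 and C4: at 75% of the stretch of the path in which the bonds change the electronic energy at B3LYP-D3(BJ)/def2-SVP in the gas phase is 10.7 kcal/mol above the complex of the two partners, with C3-B6 at 1.55 Å (bond order 0.87), C4-H6 at 1.16 Å (0.72), B6-H6 at 1.58 Å (0.19).

The point at 75% of that stretch is not the path's end: its energy stands 62.0 kcal/mol above the minimum at the product end of the path. The step as a whole has a reaction energy of -51.3 kcal/mol in electronic energy between the minima at the two ends of the path at B3LYP-D3(BJ)/def2-SVP in the gas phase.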